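Student: Can you walk me through this step, from the two separate molecules to the ring?

Tutor: Gladly, and we begin with the drawing alone: `CC/[CH:9]=[N+:4](/C)[O-:7].CNC(=O)[CH:2]=[CH2:8]>>CC[C@H:9]1[N:4](C)[O:7][C@H:2](C(=O)NC)[CH2:8]1`. Take the left side molecule by molecule. In `CC/[CH:9]=[N+:4](/C)[O-:7]`, C9 carries an ethyl group and one hydrogen and is double-bonded to N4. N4 carries a methyl group and the formal positive charge, and O7, bonded to N4, carries the formal negative charge. In `CNC(=O)[CH:2]=[CH2:8]`, C2 carries the methylcarbamoyl group and is double-bonded to C8, a methylene end. Now the right side. There C9, N4, O7, C2 and C8 make up a ring of five atoms. Two bonds form: C9-C8 joins the carbon with the ethyl group to the methylene end, and O7-C2 joins the oxygen to the carbon with the methylcarbamoyl group. C9-N4 drops to a single bond, and C8-C2 drops to a single bond. N4 and O7 stay joined in the ring, with the methyl group still on N4.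

As drawn, from left to right, this step is a 1,3-dipolar cycloaddition of a nitrone to an alkene.

The transition state on this path has the endo shape, and it is s-cis at the carbonyl group on C2.

Two conventions need saying now. Energies are given in electronic energy at B3LYP-D3(BJ)/def2-SVP in the gas phase and a barrier is counted from the complex of the two partners, unless something else is named. By bond order is meant the Wiberg bond order in the IAO basis, by charge the IAO charge.

Take the atom pairs C9 with C8 and O7 with C2, and keep your eye on them. The point at 1% of the stretch of the path in which the bonds change has an electronic energy at B3LYP-D3(BJ)/def2-SVP in the gas phase of 4.0 kcal/mol above the complex of the two partners, with 2.72 Å for C9-C8 (bond order 0.06), 2.65 Å for O7-C2 (0.05).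

Where does the transition state lie? The transition state comes at 49% of the stretch of the path in which the bonds change. How high is it? The calculation gives a barrier of 13.9 kcal/mol in electronic energy above the complex of the two partners at B3LYP-D3(BJ)/def2-SVP in the gas phase. Beside that figure stands a barrier of 18.0 kcal/mol in electronic energy above the complex of the two partners at ωB97M-V/def2-TZVP//B3LYP-D3(BJ)/def2-SVP in the gas phase. And what kind of transition state is this, early or late? Judged by how far the bond changes have come, the transition state is early. The path runs in one stage.

Look at the saddle point itself, at C9, C8, O7 and C2 once more. The point at 49% of the stretch of the path in which the bonds change has an electronic energy at B3LYP-D3(BJ)/def2-SVP in the gas phase of 13.9 kcal/mol above the complex of the two partners, with 2.04 Å for C9-C8 (bond order 0.48), 2.22 Å for O7-C2 (0.30). The point at 49% of that stretch is not the path's end: its energy stands 34.4 kcal/mol above the minimum at the product end of the path. The step as a whole comes with a reaction energy of -20.5 kcal/mol in electronic energy between the minima at the two ends of the path at B3LYP-D3(BJ)/def2-SVP in the gas phase.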